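Which bonds change in `O=[C:1]=[CH2:4].FC(F)[C:9]#[CH:3]>>O=[C:1]1[CH2:4][CH:3]=[C:9]1C(F)F`, and how does the computed barrier of this step stand within its class? The step drawn here, read from left to right, is a [2+2] cycloaddition of a ketene with an alkyne to a cyclobutenone. Two bonds have to be made, C4-C3 and C1-C9, and none is broken outright. The ketene is a chain of three atoms: the oxygen, C1 in the centre and the methylene end C4, with C1 doubly bonded to each neighbour. The alkyne has C3, which bears one hydrogen, triply bonded to C9, which bears the difluoromethyl group. C4-C1 drops to a single bond. C9-C3 is a double bond in the product. The ring of the product runs C1, C4, C3, C9, four carbons, with the ketone carbon C1 bonded to the methylene carbon C4 and to the substituted alkene carbon C9.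

All barriers rest on electronic energies from B3LYP-D3(BJ)/def2-SVP; every structure stays as optimised in the gas phase; a solvent model changes the energy alone; each barrier stands above the separated molecules. From the gas phase to a conductor-like polarizable continuum model of acetonitrile this step's barrier goes from 24.3 kcal/mol to 23.6 kcal/mol: a change of -0.7 kcal/mol. In the class as counted, 99 steps, this change of medium moves the barrier by -1.7 kcal/mol in the median; -3.1 kcal/mol to -0.4 kcal/mol covers eight of ten steps; this step belongs to those counted and lies within that span. With a further step of the class in view, to get the barrier in the conductor-like model of acetonitrile, take 1.7 kcal/mol off the one in the gas phase; the margin that goes with the estimate is 1.4 kcal/mol, the farthest that the span runs from its median; the margin tells how well the one medium's barrier can stand in for the other's, nothing on the continuum model's accuracy; at 1.4 kcal/mol the margin is over half of the median's 1.7 kcal/mol: the rule says which way the barrier shifts rather than how far. Taking this step as the case, 24.3 kcal/mol less 1.7 kcal/mol is 22.6 kcal/mol; in the conductor-like model of acetonitrile the calculation finds 23.6 kcal/mol; the gap, 1.0 kcal/mol, lies inside the margin; without the 1.7 kcal/mol of the rule the gap is 0.7 kcal/mol, the smaller of the two: here the 1.7 kcal/mol takes the estimate further off.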